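Question: for the step `C[CH:4]=[CH2:6].C[CH2:3][O:1][CH:8]=O>>C[CH:3]=[O:1].C[CH:4]([CH:8]=O)[CH3:6]`, how high is the barrier, and how does that number depend on the level at which it is evaluated?

Answer. Start with the structures as drawn. In the formate ester `C[CH2:3][O:1][CH:8]=O`, O1 links two carbons. One of them is C3, which bears a methyl group and the hydrogen H3. The other is the formyl carbon C8, which carries a carbonyl oxygen and a hydrogen of its own. In the alkene `C[CH:4]=[CH2:6]`, C4 bears a methyl group and is joined by a double bond to the terminal methylene carbon C6.

To arrive at `C[CH:3]=[O:1]` and `C[CH:4]([CH:8]=O)[CH3:6]`, two bonds form and two break. C6-H3 forms and H3-C3 breaks, so the hydrogen passes from the ester to the end of the alkene. C4-C8 forms and C8-O1 breaks, so the formyl group passes to the inner alkene carbon. C3-O1 rises to a double bond, which gives the aldehyde, and C4-C6 drops to a single bond. At the saddle point the reacting atoms O1, C3, H3, C6, C4 and C8 form a ring of six atoms.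

The saddle point and the minima on both sides were optimised at B3LYP-D3(BJ)/def2-SVP in the gas phase; every other level is a single point on those structures. Two things are open. How high is the climb to this ring? And what do the other levels make of it?

As a convention, energies are given in electronic energy at B3LYP-D3(BJ)/def2-SVP in the gas phase, unless something else is named, and a barrier is counted from the separated molecules. At the geometry's own level the step has a barrier of 47.7 kcal/mol in electronic energy above the separated molecules at B3LYP-D3(BJ)/def2-SVP in the gas phase, and alongside it stands a -0.5 kcal/mol reaction energy in electronic energy between the separate, relaxed molecules of the two sides at B3LYP-D3(BJ)/def2-SVP in the gas phase.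

Next comes the first single-point level, where the calculation finds a barrier of 56.1 kcal/mol in electronic energy above the separated molecules at M06-2X/def2-TZVP//B3LYP-D3(BJ)/def2-SVP in the gas phase. Set against B3LYP-D3(BJ)/def2-SVP, M06-2X/def2-TZVP//B3LYP-D3(BJ)/def2-SVP raises the barrier, counted from the separated molecules, by 8.4 kcal/mol, both in electronic energy in the gas phase. For the balance between the two sides the same level yields a 1.3 kcal/mol reaction energy in electronic energy between the separate, relaxed molecules of the two sides at M06-2X/def2-TZVP//B3LYP-D3(BJ)/def2-SVP in the gas phase.

The second single-point level assigns the step a barrier of 57.2 kcal/mol in electronic energy above the separated molecules at ωB97M-V/def2-TZVP//B3LYP-D3(BJ)/def2-SVP in the gas phase, along with a -0.8 kcal/mol reaction energy in electronic energy between the separate, relaxed molecules of the two sides at ωB97M-V/def2-TZVP//B3LYP-D3(BJ)/def2-SVP in the gas phase. Set against B3LYP-D3(BJ)/def2-SVP, ωB97M-V/def2-TZVP//B3LYP-D3(BJ)/def2-SVP raises the barrier, counted from the separated molecules, by 9.5 kcal/mol, both in electronic energy in the gas phase.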